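In `C[C:2]#[N+:3][S-:1]` a methyl group sits on C2, C2 is triply bonded to N3, and the terminal S1 carries the negative formal charge beside the positive N3. In `FC(F)(F)Oc1cccc([CH:6]=[O:5])c1` the aldehyde carbon C6 carries one hydrogen and an aryl ring and is double bonded to O5; a trifluoromethoxy group stands on that ring, meta to C6. The product `C[C:2]1=[N:3][S:1][O:5][C@@H:6]1c1cccc(OC(F)(F)F)c1` contains a five-membered ring with the methyl group on one carbon and the aryl ring on the other. Reading the two sides against each other, two bonds form, C2-C6 and S1-O5; C6-O5 drops to a single bond, and C2-N3 is drawn double in the product. As drawn, from left to right, this step is a 1,3-dipolar cycloaddition of a nitrile sulfide to a carbonyl group. This way round is computed here as a rival to the other one; whether partners of these two kinds take it in an experiment is not said here. How high is the barrier of this step? Does one number describe it, and how far do the kind of energy, the level of theory and the medium shift that number?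

Barriers are counted from the complex of the two partners; unless something else is named they are given in electronic energy, in the gas phase, at ωB97M-V/def2-TZVP//B3LYP-D3(BJ)/def2-SVP. Bare electronic energy is the starting point, and the calculation gives the step a barrier of 23.1 kcal/mol in electronic energy above the complex of the two partners at ωB97M-V/def2-TZVP//B3LYP-D3(BJ)/def2-SVP in the gas phase. Zero-point energy comes in next, and the step then shows a barrier of 23.5 kcal/mol in electronic energy with zero-point energy above the complex of the two partners at ωB97M-V/def2-TZVP//B3LYP-D3(BJ)/def2-SVP in the gas phase. The enthalpy of the same saddle point corresponds to a barrier of 22.2 kcal/mol in enthalpy above the complex of the two partners at ωB97M-V/def2-TZVP//B3LYP-D3(BJ)/def2-SVP in the gas phase. Harmonic free energy brings a barrier of 26.3 kcal/mol in free energy (harmonic, 1 atm) above the complex of the two partners at ωB97M-V/def2-TZVP//B3LYP-D3(BJ)/def2-SVP in the gas phase. The treatment of low modes after Grimme gives each vibration an entropy between that of a harmonic oscillator and that of a free rotor, closer to the rotor the softer the vibration, while zero-point energy and enthalpy stay harmonic. This treatment yields a barrier of 25.4 kcal/mol in free energy (low modes after Grimme, 1 atm) above the complex of the two partners at ωB97M-V/def2-TZVP//B3LYP-D3(BJ)/def2-SVP in the gas phase. The standard state is the last choice among the kinds of energy. With it, the harmonic treatment gives a barrier of 26.3 kcal/mol in free energy (harmonic, 1 M) above the complex of the two partners at ωB97M-V/def2-TZVP//B3LYP-D3(BJ)/def2-SVP in the gas phase, and the treatment of low modes gives a barrier of 25.4 kcal/mol in free energy (low modes after Grimme, 1 M) above the complex of the two partners at ωB97M-V/def2-TZVP//B3LYP-D3(BJ)/def2-SVP in the gas phase.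

The same structures can also be taken to other levels of theory. With the saddle point and the minima on both sides kept as optimised at B3LYP-D3(BJ)/def2-SVP, the barrier in electronic energy above the complex of the two partners in the gas phase comes to 20.9 kcal/mol at B3LYP-D3(BJ)/def2-SVP, 25.3 kcal/mol at M06-2X/6-311+G(d,p), 24.8 kcal/mol at M06-2X/def2-TZVP and 23.1 kcal/mol at ωB97M-V/def2-TZVP. Set against the level of the geometries themselves, going from B3LYP-D3(BJ)/def2-SVP to M06-2X/6-311+G(d,p)//B3LYP-D3(BJ)/def2-SVP, in electronic energy in the gas phase, raises the barrier, counted from the complex of the two partners, by 4.4 kcal/mol. In the same comparison, going from B3LYP-D3(BJ)/def2-SVP to M06-2X/def2-TZVP//B3LYP-D3(BJ)/def2-SVP, in electronic energy in the gas phase, raises the barrier, counted from the complex of the two partners, by 3.9 kcal/mol.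

The medium is the last setting to vary. Going from the gas phase to a conductor-like polarizable continuum model of acetonitrile at B3LYP-D3(BJ)/def2-SVP, in electronic energy, raises the barrier, counted from the complex of the two partners, by 3.3 kcal/mol, and going from the gas phase to the SMD (solvation model based on density) continuum model of acetonitrile at B3LYP-D3(BJ)/def2-SVP, in electronic energy, raises the barrier, counted from the complex of the two partners, by 3.5 kcal/mol. For the second solvent, going from the gas phase to a conductor-like polarizable continuum model of toluene at B3LYP-D3(BJ)/def2-SVP, in electronic energy, raises the barrier, counted from the complex of the two partners, by 1.7 kcal/mol, and going from the gas phase to the SMD (solvation model based on density) continuum model of toluene at B3LYP-D3(BJ)/def2-SVP, in electronic energy, raises the barrier, counted from the complex of the two partners, by 2.0 kcal/mol.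

Where does the step lead? The path has a reaction energy in electronic energy between the minima at the two ends of the path at B3LYP-D3(BJ)/def2-SVP in the gas phase that comes to -3.2 kcal/mol. The step shows a reaction energy in electronic energy between the minima at the two ends of the path at ωB97M-V/def2-TZVP//B3LYP-D3(BJ)/def2-SVP in the gas phase that comes to -16.2 kcal/mol.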